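`[BH3-:1][NH3+:9].[CH2:2]=[O:4]>>[BH2:1][NH2:9].[CH3:2][OH:4]`

`[BH3-:1][NH3+:9].C[CH:2]=[O:4]>>[BH2:1][NH2:9].C[CH2:2][OH:4]`

The two reactions shown share their class: either one, taken from left to right as drawn, is a transfer of two hydrogens from an amine borane to a carbonyl group.

One group separates the two structures: where the hydrogen member has a hydrogen on C2, the methyl member has a methyl group. On the left-hand side of each reaction stand an amine borane, with B1 bonded to N9 and a formal charge on each of these atoms, and a carbonyl compound with a C2-O4 double bond. On the right-hand side stand an uncharged boron-nitrogen compound and an alcohol: methanol in the hydrogen member, ethanol in the methyl member. In both members the right-hand side has two bonds that the left-hand side lacks, H9-O4 and H1-C2, while H9-N9 and B1-H1 are gone; C2-O4 drops to a single bond. The varied group sits on C2 on both sides, on an atom whose bonds change, and next to O4.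

Which member has the lower, that is the more negative, reaction energy is said only for differences above 1.0 kcal/mol; the four reaction energies are electronic energies, computed at B3LYP-D3(BJ)/def2-SVP; both reaction energies are defined alike: the difference between the separate, relaxed molecules of the two sides, with the left-hand side subtracted; structures are not part of the comparison: reactants and products are the gas-phase ones in both media.

The hydrogen member has a reaction energy of -26.6 kcal/mol in the gas phase, the methyl member one of -21.1 kcal/mol: the hydrogen member is lower in reaction energy by 5.5 kcal/mol.

In a conductor-like polarizable continuum model of toluene the reaction energy of the hydrogen member is -21.0 kcal/mol and that of the methyl member -15.1 kcal/mol; the hydrogen member's reaction energy is the lower of the two, by 5.9 kcal/mol.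

Subtracting the hydrogen member's reaction energy from the methyl member's gives the energy of a formal exchange: the methyl member's reaction forwards, the hydrogen member's backwards.

Between the gas phase and the conductor-like model of toluene the shifts in reaction energy are +5.6 kcal/mol for the hydrogen member, +6.0 kcal/mol for the methyl member; the difference between the two changes by 0.4 kcal/mol, from +5.5 kcal/mol to +5.9 kcal/mol.

For 271 pairs from 249 reactions of the class, the median sizes are 5.8 kcal/mol for the shift of a reaction energy and 0.4 kcal/mol for the change of a difference; in eight pairs out of ten the change stays at 0.7 kcal/mol or less; 198 pairs can be ranked in the gas phase, and in the conductor-like model of toluene the ranking is unchanged in 190, reversed in none and lost, as too close, in 8; that count includes this pair.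

On a further pair from this class, take the difference in the conductor-like model of toluene to be its value in the gas phase: within 0.7 kcal/mol of that value eight times out of ten; in 190 of the 198 ranked pairs the lower member stays the same; for a single reaction energy the median shift is 5.8 kcal/mol, two times the difference's 0.4 kcal/mol or more; what is measured is the change of medium, not the error of the continuum model.

Carried over unchanged, this pair's difference would be off by 0.4 kcal/mol, within the 0.7 kcal/mol allowed; the ranking is the same both times: the hydrogen member lies lower in the gas phase and in the conductor-like model of toluene.

How often such an estimate holds was counted on some computed cases of the class; for further cases it may hold less often.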